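Which groups sit on the reacting atoms? The reaction as drawn is `c1(/C=C/c2cc(F)ccc2)o[c:7]c(OC[CH:4]=[CH2:1])c(c1)=O>>c1(/C=C/c2cccc(c2)F)cc(=O)c2OC[CH:4][CH2:1][c:7]2o1`. C7 carries no hydrogen and stands in the ring between the ring oxygen and the ring carbon that bears the oxygen of the allyl chain. C1 is the terminal methylene of that allyl group, and C4 is its neighbour. What has to change? C1-C7 forms, and C1-C4 drops to a single bond.

This is a six-membered ring closure by an aryl radical onto an allyl group.

What should such a closure cost? The forecaster pictured a reactive radical that gained nothing from the pi system. It reasoned that the adjacent ring oxygen would make this radical more electrophilic towards the unactivated alkene. A strong sigma bond formed from a pi bond should make the step strongly exothermic. The short tether should be the main penalty on the barrier. Freezing the allyl rotors should add a further cost in free energy. Such a reactive radical should also keep a long separation at the transition state, and the forecaster thought the tether might compress it slightly.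

How far apart do the two carbons stand at the saddle point? The computed structure has C1-C7 measuring 2.34 Å at the transition state, beside C1-C4 of length 1.34 Å in the transition structure. The forecast of 2.32 Å for C1-C7 turned out 0.02 Å too short. What reference does the alkene bond need? The reactant has a C1-C4 distance of 1.32 Å at the reactant end of the path. The closed ring shows a C1-C7 distance of 1.49 Å at the product end and C1-C4 at 1.48 Å at the end of the path.

What, then, does the closure cost? Values are gas-phase free energy (low modes after Grimme, 1 atm and 298 K), measured from the minimum at the start of the path. OrbMol v2 (a neural network potential) supplied energies and structures. The closure has a barrier of 6.8 kcal/mol. The blind guess of 8.5 kcal/mol for the barrier came out 1.7 kcal/mol too high. And where does the step finish? The calculation assigns it a -40.4 kcal/mol reaction energy between the two end minima. One starting conformer lies behind the barrier. The potential was built to copy ωB97M-V/def2-TZVPD.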